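The case rests on two small molecules, and much can be read from them as drawn. In `CC(=O)[N-:6]/[N+:5](C)=[N:7]/C1CC1` the acetyl group sits on N6, which carries the formal negative charge. The methyl group sits on N5, the middle atom of the three-nitrogen chain, which carries the formal positive charge. The cyclopropyl group sits on N7 at the other end of the chain. In `Br[C:3]#[CH:4]` the two carbons of the triple bond are unlike: C3 bears the bromine and C4 the hydrogen.

Each end of the chain can meet either alkyne carbon, and this is the fork. Path 1 is drawn as `CC(=O)[N-:6]/[N+:5](C)=[N:7]/C1CC1.Br[C:3]#[CH:4]>>CC(=O)[N:6]1[N:5](C)[N:7](C2CC2)[CH:4]=[C:3]1Br`: here N7-C4 and N6-C3 form. Path 2 is drawn as `CC(=O)[N-:6]/[N+:5](C)=[N:7]/C1CC1.Br[C:3]#[CH:4]>>CC(=O)[N:6]1[N:5](C)[N:7](C2CC2)[C:3](Br)=[CH:4]1`: here N7-C3 and N6-C4 form. On both paths N7-N5 drops to a single bond and C3-C4 drops to a double bond. Both products are drawn with a five-membered ring. The two products differ in where the bromine stands: its carbon is joined to N6 in the product of path 1 and to N7 in that of path 2.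

The forecaster reasoned that N6 was the electron-rich end of the chain and that N7 was the more electrophilic end. It reasoned that a lone pair of the bromine would donate into the triple bond, and mistakenly took this to leave C4 the more electrophilic alkyne carbon, though such donation in fact makes C4 more electron-rich. On the forecaster's premise, the matched pairing should then be N6 with C4 and N7 with C3. The forecaster judged that the acetyl group was the larger of the end groups, and that it should sit more comfortably beside the hydrogen on C4 than beside the bromine on C3. The forecaster expected that path 2 would have the lower barrier, and it guessed a figure for the gap.

What follows is electronic energy at ωB97M-V/def2-TZVP on geometries from B3LYP-D3(BJ)/def2-SVP in the gas phase wherever nothing else is named, with each barrier counted from the separated molecules. As to the ordering of the two barriers, the blind forecast that path 2 would have the lower barrier holds: the barrier in electronic energy above the separated molecules at ωB97M-V/def2-TZVP//B3LYP-D3(BJ)/def2-SVP in the gas phase on path 2, 13.0 kcal/mol, is lower than that on path 1, 14.9 kcal/mol. The blind forecast of 1.5 kcal/mol for the gap by which path 2 would lie below the other, both barriers taken in electronic energy above the separated molecules at ωB97M-V/def2-TZVP//B3LYP-D3(BJ)/def2-SVP in the gas phase, came out 0.4 kcal/mol too small, which counts as a hit.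

The transition states themselves come next. The charges are IAO charges and the bond orders are of Wiberg's kind, in the IAO basis, at B3LYP-D3(BJ)/def2-SVP. The transition state is early in both paths. How far have the new bonds come at each saddle point? N7-C4 stands at 33% of its change in bond order at the transition state of path 1, and N6-C3 stands at 24% of its change in bond order. For the rival path, N7-C3 stands at 23% of its change in bond order at the transition state of path 2, and N6-C4 stands at 29% of its change in bond order.

Path 2 is favoured over path 1, of the paths computed. Expressed as a gap, the barrier in electronic energy above the separated molecules at ωB97M-V/def2-TZVP//B3LYP-D3(BJ)/def2-SVP in the gas phase of path 1 lies 1.9 kcal/mol above that of path 2.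

What distinguishes the two transition states? The charges offer one view, starting from the nitrogen that bears the cyclopropyl group: the charge on N7 at the transition state of path 2, -0.17 e, and that at the transition state of path 1, -0.16 e, are about the same. The nitrogen that bears the acetyl group carries a charge of -0.25 e on N6 at the transition state of path 1, set against a charge of -0.23 e on N6 at the transition state of path 2. On the alkyne carbons the calculation has a charge of -0.20 e on C4 at the transition state of path 1 beside a charge of -0.17 e on C3. The rival saddle point has a charge of -0.21 e on C3 at the transition state of path 2 beside a charge of -0.18 e on C4.

The two products can also be set side by side: the reaction energy in electronic energy between the separate, relaxed molecules of the two sides at ωB97M-V/def2-TZVP//B3LYP-D3(BJ)/def2-SVP in the gas phase on path 2, -67.1 kcal/mol, is lower than that on path 1, -65.6 kcal/mol. One further comparison concerns the barriers themselves. The barrier in electronic energy above the separated molecules at B3LYP-D3(BJ)/def2-SVP in the gas phase on path 2, 6.6 kcal/mol, is lower than that on path 1, 8.2 kcal/mol.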